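`O=C1CC[N+:8](=[CH2:4])[N-:1]1.C1CC1[CH:3]=[CH2:7]>>O=C1CC[N:8]2[CH2:4][CH2:7][C@H:3](C3CC3)[N:1]12`

`O=C1CC[N+:8](=[CH2:4])[N-:1]1.COC(=O)[CH:3]=[CH2:7]>>COC(=O)[C@H:3]1[N:1]2C(=O)CC[N:8]2[CH2:4][CH2:7]1`

Taken from left to right as drawn, the one reaction is a 1,3-dipolar cycloaddition of an azomethine imine to an alkene and so is the other.

The cyclopropyl member and the methoxycarbonyl member have the same left-hand partner, a five-membered ring of N1, N8, two methylene carbons and a carbonyl carbon. N8 carries a positive formal charge and an exocyclic double bond to the methylene carbon C4; N1 carries a negative formal charge and stands between N8 and the carbonyl carbon. The other molecule on the left-hand side of each member is a terminal alkene with the double bond C7-C3, C7 being its methylene end. The right-hand side of each member is one neutral bicyclic molecule: a new five-membered ring of N1, N8, C4, C7 and C3 is fused to the original ring at the nitrogen-nitrogen bond. Two bonds are new there, C4-C7 and N1-C3. C4-N8 drops to a single bond, and so does C7-C3; the formal charges on N1 and N8 are gone. The one group changed is a cyclopropyl ring in the cyclopropyl member and a methoxycarbonyl group, attached through its carbonyl carbon, in the methoxycarbonyl member. It sits directly on C3, an atom whose bonds change: on the left-hand side on an alkene carbon, on the right-hand side on a ring carbon bonded to N1 and C7.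

The same structures, those optimised in the gas phase, are used in both media; lower means further towards the negative; at 1.0 kcal/mol or less apart, two reaction energies are too close to call; the reaction energies compared are electronic ones, from the single level B3LYP-D3(BJ)/def2-SVP; both reaction energies are defined alike: the difference between the separate, relaxed molecules of the two sides, with the left-hand side subtracted. In the gas phase the cyclopropyl member shows a reaction energy of -45.5 kcal/mol, the methoxycarbonyl member one of -41.8 kcal/mol, so that the cyclopropyl member lies 3.7 kcal/mol lower. In a conductor-like polarizable continuum model of acetonitrile the reaction energy of the cyclopropyl member is -38.6 kcal/mol and that of the methoxycarbonyl member -34.8 kcal/mol: a difference of 3.8 kcal/mol, and the cyclopropyl member lies lower. The methoxycarbonyl member's reaction energy less the cyclopropyl member's equals the energy of an exchange on paper, in which the methoxycarbonyl member's reaction runs forwards and the cyclopropyl member's backwards. The cyclopropyl member's reaction energy shifts by +6.9 kcal/mol between the gas phase and the conductor-like model of acetonitrile; the methoxycarbonyl member's shifts by +7.0 kcal/mol; that takes the difference from +3.7 kcal/mol to +3.8 kcal/mol: a change of 0.1 kcal/mol. Within the class (113 counted pairs from 146 reactions), signs aside, the median is 4.2 kcal/mol for a reaction energy's shift and 1.0 kcal/mol for a difference's change, and 1.7 kcal/mol bounds the change in eight pairs out of ten; for the 82 pairs that can be ranked in the gas phase, the ranking in the conductor-like model of acetonitrile is the same in 71, reversed in 1 and too close to call in 10; this pair was itself counted. In the case of one more pair from this class, take the difference as it stands in the gas phase and use that value in the conductor-like model of acetonitrile: eight pairs out of ten stay within 1.7 kcal/mol; the lower member stays the lower in 71 of 82 pairs that can be ranked; the 1.0 kcal/mol of a difference compares with 4.2 kcal/mol for a reaction energy on its own: at least double; what is measured is the change of medium, not the error of the continuum model. Held against that rule, this pair's difference changes by 0.1 kcal/mol, within the rule's 1.7 kcal/mol; in the gas phase as in the conductor-like model of acetonitrile, the lower reaction energy belongs to the cyclopropyl member.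

How often such an estimate holds was counted on some computed cases of the class; for further cases it may hold less often.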